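The diene chain of `c1csc(/[CH:9]=[CH:6]/[CH:4]=[CH2:5])c1` carries a thiophene ring on C9, and its other end, C5, is a methylene end. The aldehyde `FC(F)[CH:8]=[O:2]` carries a difluoromethyl group on C8, next to O2. The drawn product is `FC(F)[C@@H:8]1[CH2:5][CH:4]=[CH:6][C@H:9](c2cccs2)[O:2]1`. In it C5 is bonded to C8 and C9 is bonded to O2, so a ring of six atoms closes, with the difluoromethyl group on C8 and the thiophene ring on C9. Two bonds form, C5-C8 and C9-O2. C4-C6 rises to a double bond. C5-C4 drops to a single bond, C6-C9 drops to a single bond, and C8-O2 drops to a single bond.

The step drawn here, read from left to right, is a hetero-Diels-Alder reaction of a diene with a heterodienophile.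

Where do the structures behind the energies come from? The saddle point and the minima on both sides were optimised at B3LYP-D3(BJ)/def2-SVP in the gas phase, and every other level named below is a single point on those structures. At the saddle point the reacting atoms form a ring of six atoms, in the endo shape. Energies are given in electronic energy at B3LYP-D3(BJ)/def2-SVP in the gas phase and a barrier is counted from the separated molecules, unless something else is named.

What does the dispersion term do on these structures? At B3LYP-D3(BJ)/def2-SVP, in electronic energy, the D3(BJ) dispersion term lowers the barrier, counted from the separated molecules, by 7.4 kcal/mol.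

And a change of basis set alone, with the dispersion term kept? From B3LYP-D3(BJ)/def2-SVP to B3LYP-D3(BJ)/def2-TZVP//B3LYP-D3(BJ)/def2-SVP the barrier, counted from the separated molecules, rises by 3.3 kcal/mol; both barriers are in electronic energy in the gas phase.

What happens with a change of functional on the same basis set? From B3LYP-D3(BJ)/def2-SVP to PBE0-D3(BJ)/def2-SVP//B3LYP-D3(BJ)/def2-SVP the barrier, counted from the separated molecules, falls by 1.9 kcal/mol; both barriers are in electronic energy in the gas phase.

One functional remains, and it comes with two basis sets. What does each of them do? From B3LYP-D3(BJ)/def2-SVP to ωB97X-D/6-311+G(d,p)//B3LYP-D3(BJ)/def2-SVP the barrier, counted from the separated molecules, rises by 4.3 kcal/mol; both barriers are in electronic energy in the gas phase. For the second basis set, from B3LYP-D3(BJ)/def2-SVP to ωB97X-D/def2-TZVP//B3LYP-D3(BJ)/def2-SVP the barrier, counted from the separated molecules, rises by 6.3 kcal/mol; both barriers are in electronic energy in the gas phase.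

With the shifts settled, how high is the barrier itself at each of these levels? One set of structures, the saddle point and the minima on both sides as optimised at B3LYP-D3(BJ)/def2-SVP, gives a barrier in electronic energy above the separated molecules in the gas phase of 11.2 kcal/mol at B3LYP-D3(BJ)/def2-SVP, 18.6 kcal/mol at B3LYP/def2-SVP, 14.5 kcal/mol at B3LYP-D3(BJ)/def2-TZVP, 9.3 kcal/mol at PBE0-D3(BJ)/def2-SVP, 15.5 kcal/mol at ωB97X-D/6-311+G(d,p) and 17.5 kcal/mol at ωB97X-D/def2-TZVP.

How far apart do the two sides of the step lie, the product against the separated reactants, on the same structures? The calculation puts first a reaction energy of -27.3 kcal/mol between the separate, relaxed molecules of the two sides, in electronic energy at B3LYP-D3(BJ)/def2-SVP in the gas phase. Beside it stands a reaction energy of -20.5 kcal/mol between the separate, relaxed molecules of the two sides, in electronic energy at B3LYP/def2-SVP//B3LYP-D3(BJ)/def2-SVP in the gas phase. Next comes a reaction energy of -19.9 kcal/mol between the separate, relaxed molecules of the two sides, in electronic energy at B3LYP-D3(BJ)/def2-TZVP//B3LYP-D3(BJ)/def2-SVP in the gas phase. The change of functional brings a reaction energy of -36.2 kcal/mol between the separate, relaxed molecules of the two sides, in electronic energy at PBE0-D3(BJ)/def2-SVP//B3LYP-D3(BJ)/def2-SVP in the gas phase. Two entries remain: a reaction energy of -29.0 kcal/mol between the separate, relaxed molecules of the two sides, in electronic energy at ωB97X-D/6-311+G(d,p)//B3LYP-D3(BJ)/def2-SVP in the gas phase, and a reaction energy of -27.5 kcal/mol between the separate, relaxed molecules of the two sides, in electronic energy at ωB97X-D/def2-TZVP//B3LYP-D3(BJ)/def2-SVP in the gas phase.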